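`CO[c:9]1[cH:1][cH:4]o[cH:5]1.CCC/[CH:6]=[N:7]/C`

The one position that varies in this series is the group on C6, the carbon of the imine partner, and seven groups are tried there: propyl, 3-pyridyl, cyclopropyl, 1,3-dioxolan-2-yl, 3-furyl, acetoxymethyl and 4-pyridyl. The propyl member serves as the drawn example: `CO[c:9]1[cH:1][cH:4]o[cH:5]1.CCC/[CH:6]=[N:7]/C>>CCC[C@@H:6]1[C@@H:5]2O[C@@H:4]([CH:1]=[C:9]2OC)[N:7]1C`. The diene `CO[c:9]1[cH:1][cH:4]o[cH:5]1` is the same in every member, a furan ring with a methoxy group on C9. The other partner, here `CCC/[CH:6]=[N:7]/C`, always keeps a methyl group on N7.

Two bonds form in every member, C5-C6 and C4-N7. C4 and C5 are the two ring carbons joined to the furan oxygen, and C9 and C1 are the two inner carbons of the diene. C6 and N7 are the two ends of the carbon-nitrogen double bond. The drawn bonds of the furan ring shift as well: C9-C1 rises to a double bond, while C5-C9 and C1-C4 drop to single bonds. C6-N7 drops to a single bond. The product is a bridged bicycle in which the furan oxygen links C4 and C5. At the transition state the reacting atoms form a ring of six atoms: C5, C6, N7, C4, C1 and C9.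

The varied group is thus bonded directly to a reacting atom, C6, whose neighbour in that ring on one side is N7 and on the other side C5. As drawn, the seven groups fall into two sets by the atom that meets C6. In the propyl, cyclopropyl, acetoxymethyl and 1,3-dioxolan-2-yl members that atom is a saturated carbon: the methylene of a chain in the propyl member, a methylene that carries the ester oxygen in the acetoxymethyl member, a carbon of a three-membered ring in the cyclopropyl member, and a ring carbon bearing two oxygens in the 1,3-dioxolan-2-yl member. In the 3-pyridyl, 4-pyridyl and 3-furyl members it is a carbon of an unsaturated ring. The two pyridyl members differ in the place of the ring nitrogen relative to the bond to C6, and the 3-furyl ring has five atoms, one of them oxygen.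

Two questions are open. How high is the barrier for each group? And which other quantity changes from member to member along with it: how far a bond has come at the transition state, a charge, or the reaction energy?

What follows is electronic energy at ωB97M-V/def2-TZVP on geometries from B3LYP-D3(BJ)/def2-SVP in the gas phase, with each barrier counted from the separated molecules, wherever nothing else is named. In the calculation, the lowest barrier in electronic energy above the separated molecules at ωB97M-V/def2-TZVP//B3LYP-D3(BJ)/def2-SVP in the gas phase in the series is 22.1 kcal/mol, for the 1,3-dioxolan-2-yl member. The calculation also finds that the highest barrier in electronic energy above the separated molecules at ωB97M-V/def2-TZVP//B3LYP-D3(BJ)/def2-SVP in the gas phase in the series is 27.2 kcal/mol, for the 3-furyl member. Across the seven members the computed values span a range of 5.1 kcal/mol between the lowest and the highest value of the barrier in electronic energy above the separated molecules at ωB97M-V/def2-TZVP//B3LYP-D3(BJ)/def2-SVP in the gas phase in the series. Between those two values stand the remaining members. The barrier in electronic energy above the separated molecules at ωB97M-V/def2-TZVP//B3LYP-D3(BJ)/def2-SVP in the gas phase for the acetoxymethyl member, 23.2 kcal/mol, and that for the 4-pyridyl member, 23.2 kcal/mol, are about the same. The barrier in electronic energy above the separated molecules at ωB97M-V/def2-TZVP//B3LYP-D3(BJ)/def2-SVP in the gas phase for the propyl member, 24.9 kcal/mol, and that for the 3-pyridyl member, 25.3 kcal/mol, are about the same. The cyclopropyl group on C6 carries a 26.1 kcal/mol barrier in electronic energy above the separated molecules at ωB97M-V/def2-TZVP//B3LYP-D3(BJ)/def2-SVP in the gas phase for the cyclopropyl member.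

Attention now turns to the transition states themselves. Charges are IAO charges and bond orders are Wiberg bond orders in the IAO basis, at B3LYP-D3(BJ)/def2-SVP. On the path from reactants to product, the transition state is central in all seven members. How far have the two new bonds come? C4-N7 and C5-C6 are about equally far along at the transition state of the 4-pyridyl member. The bond to compare across all seven members is C4-N7. In rising order of the share of its change in bond order that C4-N7 has made at the transition state: the propyl member, 40%, and the 1,3-dioxolan-2-yl member, 42%, and the acetoxymethyl member, 42%, and the cyclopropyl member, 42%, about the same; the 4-pyridyl member, 51%, and the 3-furyl member, 54%, and the 3-pyridyl member, 54%, about the same. Does the share of its change made by C4-N7 at the transition state go along with the barrier here?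

Among the seven members, in seven of the nine pairs that differ in both, the lower barrier in electronic energy above the separated molecules at ωB97M-V/def2-TZVP//B3LYP-D3(BJ)/def2-SVP in the gas phase goes with the smaller share of its change in bond order that C4-N7 has made at the transition state, in the other two with the larger; in nine further pairs the barrier differs though that share does not.

The next quantity is the charge on N7, the atom that takes up the new bond to C4. In rising order of the charge on N7 at the transition state: the acetoxymethyl member, -0.34 e, and the propyl member, -0.34 e, and the 1,3-dioxolan-2-yl member, -0.33 e, and the cyclopropyl member, -0.33 e, about the same; the 3-furyl member, -0.30 e, and the 3-pyridyl member, -0.30 e, and the 4-pyridyl member, -0.30 e, about the same. Does the charge on N7 at the transition state go along with the barrier here?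

Among the seven members, in seven of the nine pairs that differ in both, the lower barrier in electronic energy above the separated molecules at ωB97M-V/def2-TZVP//B3LYP-D3(BJ)/def2-SVP in the gas phase goes with the more negative charge on N7 at the transition state, in the other two with the less negative; in nine further pairs the barrier differs though that charge does not.

Now the reaction energies. Of the members joined to C6 through a saturated carbon, the calculation has a reaction energy for the 1,3-dioxolan-2-yl member of -11.4 kcal/mol in electronic energy between the separate, relaxed molecules of the two sides at ωB97M-V/def2-TZVP//B3LYP-D3(BJ)/def2-SVP in the gas phase and a reaction energy for the acetoxymethyl member of -9.5 kcal/mol in electronic energy between the separate, relaxed molecules of the two sides at ωB97M-V/def2-TZVP//B3LYP-D3(BJ)/def2-SVP in the gas phase. The same set also holds a reaction energy for the propyl member of -8.6 kcal/mol in electronic energy between the separate, relaxed molecules of the two sides at ωB97M-V/def2-TZVP//B3LYP-D3(BJ)/def2-SVP in the gas phase and a reaction energy for the cyclopropyl member of -7.1 kcal/mol in electronic energy between the separate, relaxed molecules of the two sides at ωB97M-V/def2-TZVP//B3LYP-D3(BJ)/def2-SVP in the gas phase. The members with an unsaturated ring on C6 come with a reaction energy for the 4-pyridyl member of -7.8 kcal/mol in electronic energy between the separate, relaxed molecules of the two sides at ωB97M-V/def2-TZVP//B3LYP-D3(BJ)/def2-SVP in the gas phase, a reaction energy for the 3-pyridyl member of -6.2 kcal/mol in electronic energy between the separate, relaxed molecules of the two sides at ωB97M-V/def2-TZVP//B3LYP-D3(BJ)/def2-SVP in the gas phase and a reaction energy for the 3-furyl member of -6.1 kcal/mol in electronic energy between the separate, relaxed molecules of the two sides at ωB97M-V/def2-TZVP//B3LYP-D3(BJ)/def2-SVP in the gas phase. Does the reaction energy go along with the barrier here?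

Among the seven members, in every pair that differs in both, the lower barrier in electronic energy above the separated molecules at ωB97M-V/def2-TZVP//B3LYP-D3(BJ)/def2-SVP in the gas phase goes with the lower reaction energy between the separate, relaxed molecules of the two sides; in five further pairs the barrier differs though the reaction energy does not.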